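`C[C:1](C)=[S+:6][O-:8].C[C:4]#[C:5]Br`

You have two bonds to make, C1-C4 and O8-C5, and no bond that breaks outright: `C[C:1](C)=[S+:6][O-:8].C[C:4]#[C:5]Br>>C[C:1]1(C)[S:6][O:8][C:5](Br)=[C:4]1C`.

The step drawn here, read from left to right, is a 1,3-dipolar cycloaddition of a sulfine (a thiocarbonyl oxide) to an alkyne.

What are the molecules on the left? The sulfine `C[C:1](C)=[S+:6][O-:8]` has a double bond between C1 and S6, with a formal plus charge on S6 and a formal minus charge on O8. Its partner, the alkyne `C[C:4]#[C:5]Br`, has its triple bond between C4 and C5. And what sits at the reacting atoms? You find two methyl groups on C1, one methyl group on C4 and a bromine atom on C5. What stands on the right? There is one neutral molecule, `C[C:4]1=[C:5](Br)[O:8][S:6][C:1]1(C)C`, and its five-membered ring is made up of C1, S6, O8, C5 and C4. What becomes of the multiple bonds? C1-S6 drops to a single bond, and C4-C5 drops to a double bond. The formal charges on S6 and O8 are gone from the product.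

In this class two molecules become one; the two reaction energies told here are taken between the separate, relaxed molecules of the two sides, as the product side's energy less the reactant side's; everything here is at B3LYP-D3(BJ)/def2-SVP in the gas phase, the geometries and harmonic frequencies too. A correction of +3.8 kcal/mol leads from this step's reaction energy of -60.1 kcal/mol in electronic energy to -56.3 kcal/mol with zero-point energy. The correction is a change in zero-point energy, the energy that every vibration keeps even at absolute zero: one molecule made from two has more vibrations than the two had together. For the 22,029 computed steps of whatever class in which two molecules become one, the largest with 28 non-hydrogen atoms, the middle one of the corrections is +4.5 kcal/mol; four in five stay between +3.4 kcal/mol and +5.6 kcal/mol; without a class to go by, the estimate is the electronic reaction energy plus 4.5 kcal/mol, give or take 1.1 kcal/mol. That margin comes from the classes counted, most of them cycloadditions, and holds less often outside them. In this one class 679 steps are counted: median correction +4.3 kcal/mol, four fifths of them between +3.8 kcal/mol and +4.8 kcal/mol; this step's own correction lies at the lower end of that range. The reaction energy with zero-point energy of a further step of this class is estimated by its electronic reaction energy plus 4.3 kcal/mol, the margin being 0.5 kcal/mol, as far as that range reaches from the median; the margins told here describe the correction's spread, not the reaction energy's accuracy. On this step the coarser rule gives -55.6 kcal/mol against -56.3 kcal/mol computed: 0.7 kcal/mol apart, inside the coarser rule's margin of 1.1 kcal/mol. With the class known, -60.1 kcal/mol plus 4.3 kcal/mol comes to -55.8 kcal/mol, which leaves 0.5 kcal/mol to the computed -56.3 kcal/mol, inside the class's margin of 0.5 kcal/mol; of the two the class's rule lands nearer. The def2-SVP basis is too small for the bonds of oxidised sulfur. On the same geometries the more reliable ωB97M-V/def2-TZVP gives this step an electronic reaction energy of -50.3 kcal/mol.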